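In `C[C:3](O[C:6](C)(O)[CH2:7][CH3:5])=[CH2:8]` the ether oxygen links two carbons that both take part. C3 carries a methyl group, the oxygen and a double bond to the methylene end C8. C6 carries a methyl group, a hydroxyl group, the same oxygen and an ethyl group, whose carbons are C7 and C5. H5 is one of the hydrogens on the terminal carbon C5.

The products are `C[C:3]1([CH3:8])O[C:6]1(C)O` and `[CH2:5]=[CH2:7]`. In the drawn product, C3, C6 and the oxygen make up a ring of three atoms, and C8 has become a methyl group. The ethyl group has left as ethene.

Which bonds have to change for this? C8-H5 forms and C6-C3 forms. C5-H5 breaks and C6-C7 breaks. C7-C5 rises to a double bond, and C3-C8 drops to a single bond. At the transition state the reacting atoms form a ring of six atoms: C3, C8, H5, C5, C7 and C6.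

Several things are open. Does the path have one stage or more? Where on it does the transition state lie? How do the two new bonds and the hydrogen's old bond stand there? How high is the barrier?

Two conventions are needed for the walk along the path. For the bonds, the bond orders are of Wiberg's kind, in the IAO basis. For the energies, energies are given in electronic energy at B3LYP-D3(BJ)/def2-SVP in the gas phase, unless something else is named, and a barrier is counted from the minimum at the reactant end of the path.

The place to look near the reactant end is the hydrogen H5 between its two carbons, and the carbon C6 between C7 and C3. In the calculation, at 3% of the stretch of the path in which the bonds change the electronic energy at B3LYP-D3(BJ)/def2-SVP in the gas phase is 47.5 kcal/mol above the minimum at the reactant end of the path, with C8-H5 at 2.00 Å (bond order 0.03), C6-C3 at 2.15 Å (0.04), C5-H5 at 1.09 Å (0.92), C6-C7 at 1.86 Å (0.87).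

How is the path built? By the computed profile, the path runs in one stage.

Where is its top? Along the computed path, the transition state lies at 57% of the stretch of the path in which the bonds change. Judged by how far the bond changes have come, the transition state is central.

How do the changing bonds compare at that point? For the two new bonds, at the transition state, C6-C3 and C8-H5 are about equally far along. For the hydrogen's two bonds, C5-H5 and C8-H5 are about equally far along at the transition state.

How high is the top? The calculation gives a 90.3 kcal/mol barrier in electronic energy above the minimum at the reactant end of the path at B3LYP-D3(BJ)/def2-SVP in the gas phase. On the same geometries a second method yields a 94.9 kcal/mol barrier in electronic energy above the minimum at the reactant end of the path at ωB97M-V/def2-TZVP//B3LYP-D3(BJ)/def2-SVP in the gas phase.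

What remains is the product end. There the things to look at are the closing ring at C6 and C3, the new methyl group at C8, and the distance of the leaving ethene carbons from C6 and H5. The computed structure shows that at 98% of the stretch of the path in which the bonds change the electronic energy at B3LYP-D3(BJ)/def2-SVP in the gas phase is 56.6 kcal/mol above the minimum at the reactant end of the path, with C8-H5 at 1.11 Å (bond order 0.90), C6-C3 at 1.60 Å (0.86), C5-H5 at 1.92 Å (0.05), C6-C7 at 2.43 Å (0.05).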